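`C[C:6]1([NH2:1])[CH2:7][CH2:5]1`

C7-H7, C6-C5 and N1-H1 have to break and H1-H7 has to form in `C[C:6]1([NH2:1])[CH2:7][CH2:5]1>>[H]/[N:1]=[C:6](\C)[CH:7]=[CH2:5].[H][H]`. The starting material, `C[C:6]1([NH2:1])[CH2:7][CH2:5]1`, is a three-membered carbon ring made of C6, C7 and C5. C6 carries the methyl group and the amino group through N1. C7 holds two hydrogens, one of them H7, and C5 is also a methylene carbon. H1 is bonded to the nitrogen N1, so the two hydrogens that leave start out on different atoms, with C6 lying between those two atoms.

The right side holds two molecules, `[H]/[N:1]=[C:6](\C)[CH:7]=[CH2:5]` and dihydrogen, `[H][H]`. C6-N1 rises to a double bond. C7-C5 rises to a double bond. The three-membered ring is gone, and what is left of it is an open chain: C6 stays bonded to C7, C7 stays bonded to C5, and the methyl group stays on C6. N1 keeps one hydrogen. So a primary amine on a three-membered ring turns into an imine with a vinyl group on its carbon, plus dihydrogen. The arrow as drawn covers a ring opening, the loss of dihydrogen and two new double bonds.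

What the drawing leaves open is how the atoms get there. Where along the path does the transition state lie? How high is it? Do the bonds change together or one after the other?

Now for the calculation. To start with, the level is B3LYP-D3(BJ)/def2-SVP in the gas phase and the energies are given in electronic energy, unless something else is named; a barrier is counted from the minimum at the reactant end of the path. Alongside that, bond orders are Wiberg bond orders in the IAO basis and charges are IAO charges.

Follow the path from the reactant end and take a point on the way up. There are four things to watch: the distance H1-H7, the ring bond C6-C5, and the two bonds to hydrogen, C7-H7 and N1-H1. 25% into the stretch of the path in which the bonds change, the electronic energy at B3LYP-D3(BJ)/def2-SVP in the gas phase stands at 35.8 kcal/mol above the minimum at the reactant end of the path; H1-H7 is 2.21 Å long (bond order 0.00), C7-H7 is 1.11 Å long (0.93), C6-C5 is 2.14 Å long (0.63), N1-H1 is 1.01 Å long (0.91).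

The next place to look is the top of the climb. The transition state comes at 76% of the stretch of the path in which the bonds change, and judged by how far the bond changes have come, the transition state is central. At the transition state the reacting atoms form a ring of six atoms. The step carries a barrier of 74.1 kcal/mol in electronic energy above the minimum at the reactant end of the path at B3LYP-D3(BJ)/def2-SVP in the gas phase. Beside it stands a barrier of 83.6 kcal/mol in electronic energy above the minimum at the reactant end of the path at ωB97M-V/def2-TZVP//B3LYP-D3(BJ)/def2-SVP in the gas phase.

How do the ring bond and the bonds to hydrogen stand against each other at that saddle point? At the transition state, C6-C5 is further along than C7-H7, and at the transition state, N1-H1 is less advanced than C6-C5. For the new bond, C6-C5 is further along than H1-H7 at the transition state.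

One more point lies on the far side of the top. The pair to look at there is H1 and H7, next to what remains of C7-H7, C6-C5 and N1-H1. 99% into the stretch of the path in which the bonds change, the electronic energy at B3LYP-D3(BJ)/def2-SVP in the gas phase stands at 41.8 kcal/mol above the minimum at the reactant end of the path; H1-H7 is 0.76 Å long (bond order 0.89), C7-H7 is 2.09 Å long (0.03), C6-C5 is 2.42 Å long (0.02), N1-H1 is 1.79 Å long (0.08). The point at 99% of that stretch is not the path's end: its energy stands 22.3 kcal/mol above the minimum at the product end of the path. The calculation gives a reaction energy of 19.5 kcal/mol in electronic energy between the minima at the two ends of the path at B3LYP-D3(BJ)/def2-SVP in the gas phase.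

Does the path pause anywhere, and which bond moves at which stretch of it? The path has a single stage. As for the sequence, along the path C6-C5 changes before H1-H7, along the path C6-C5 changes before C7-H7 and along the path C6-C5 changes before N1-H1.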